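Question: how high is the barrier of the step `CCOC(=O)C[CH2:1][C@H:8](C)[O:2][C:4](SC)=[S:3]>>CCOC(=O)C/[CH:1]=[CH:8]\C.CS[C:4](=[O:2])[SH:3]`, and what becomes of that number when the kind of energy or the level of theory is changed?

C8 carries a methyl group and O2, and O2 is bonded to C4. Besides O2, C4 bears a sulfur atom with a methyl group on it and the doubly bonded sulfur S3. C1 stands next to C8 as a methylene carbon that holds H1, and one further methylene group links it to the ethyl ester group. As drawn, H1-S3 forms, while H1-C1 and C8-O2 break. H1 moves from C1 to S3. C1-C8 rises to a double bond, O2-C4 rises to a double bond, and C4-S3 drops to a single bond. At the transition state the reacting atoms form a ring of six atoms. The step drawn here, read from left to right, is a Chugaev elimination.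

How high does the saddle point stand above the reactant, how far does that figure move with the kind of energy, and how far with the level?

Unless something else is named, an energy here is an electronic energy at ωB97M-V/def2-TZVP on geometries from B3LYP-D3(BJ)/def2-SVP in the gas phase and a barrier is counted from the reactant at its lowest located minimum. The calculation gives a 42.0 kcal/mol barrier in electronic energy above the reactant at its lowest located minimum at ωB97M-V/def2-TZVP//B3LYP-D3(BJ)/def2-SVP in the gas phase.

Now the kinds of energy, one after the other. Zero-point energy comes in with a 37.2 kcal/mol barrier in electronic energy with zero-point energy above the reactant at its lowest located minimum at ωB97M-V/def2-TZVP//B3LYP-D3(BJ)/def2-SVP in the gas phase. The enthalpy of activation is the difference in enthalpy between the saddle point and the reactant. The computed value for this step is a 37.6 kcal/mol barrier in enthalpy above the reactant at its lowest located minimum at ωB97M-V/def2-TZVP//B3LYP-D3(BJ)/def2-SVP in the gas phase. Free energy enters as a 34.9 kcal/mol barrier in free energy (harmonic, 1 atm) above the reactant at its lowest located minimum at ωB97M-V/def2-TZVP//B3LYP-D3(BJ)/def2-SVP in the gas phase. The treatment of the low modes brings a 36.0 kcal/mol barrier in free energy (low modes after Grimme, 1 atm) above the reactant at its lowest located minimum at ωB97M-V/def2-TZVP//B3LYP-D3(BJ)/def2-SVP in the gas phase. The standard state is the last thing to vary. The harmonic treatment has a 34.9 kcal/mol barrier in free energy (harmonic, 1 M) above the reactant at its lowest located minimum at ωB97M-V/def2-TZVP//B3LYP-D3(BJ)/def2-SVP in the gas phase. The treatment of the low modes has a 36.0 kcal/mol barrier in free energy (low modes after Grimme, 1 M) above the reactant at its lowest located minimum at ωB97M-V/def2-TZVP//B3LYP-D3(BJ)/def2-SVP in the gas phase.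

Now the geometries stay as they are and the level of theory changes. On the geometries optimised at B3LYP-D3(BJ)/def2-SVP, the saddle point's and those of the minima on both sides, the barrier in electronic energy above the reactant at its lowest located minimum in the gas phase comes to 37.6 kcal/mol at B3LYP-D3(BJ)/def2-SVP, 33.7 kcal/mol at B3LYP/6-31G(d), 43.4 kcal/mol at M06-2X/def2-TZVP, 37.2 kcal/mol at PBE0-D3(BJ)/def2-TZVP and 42.0 kcal/mol at ωB97M-V/def2-TZVP. Read as shifts, with B3LYP-D3(BJ)/def2-SVP as the reference, B3LYP/6-31G(d)//B3LYP-D3(BJ)/def2-SVP gives a barrier, counted from the reactant at its lowest located minimum, that is 3.9 kcal/mol lower, in electronic energy in the gas phase. Next, with B3LYP-D3(BJ)/def2-SVP as the reference, M06-2X/def2-TZVP//B3LYP-D3(BJ)/def2-SVP gives a barrier, counted from the reactant at its lowest located minimum, that is 5.8 kcal/mol higher, in electronic energy in the gas phase. Finally, with B3LYP-D3(BJ)/def2-SVP as the reference, PBE0-D3(BJ)/def2-TZVP//B3LYP-D3(BJ)/def2-SVP moves the barrier, counted from the reactant at its lowest located minimum, by no more than 0.4 kcal/mol, in electronic energy in the gas phase: the two values count as about the same.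

The step leads to the two products. It shows a reaction energy of 5.7 kcal/mol in electronic energy between the minima at the two ends of the path at B3LYP-D3(BJ)/def2-SVP in the gas phase. It also shows a reaction energy of 4.9 kcal/mol in electronic energy between the minima at the two ends of the path at ωB97M-V/def2-TZVP//B3LYP-D3(BJ)/def2-SVP in the gas phase.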